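Bonds made and broken in `O=[S:9]1(=O)[CH2:7][CH:6]=[CH:4][C@H:5]1c1ccccc1Cl>>O=[S:9]=O.Clc1ccccc1/[CH:5]=[CH:4]\[CH:6]=[CH2:7]`: C7-S9 and C5-S9 break, C7-C6 rises to a double bond, C4-C5 rises to a double bond, and C6-C4 drops to a single bond. The step drawn here, read from left to right, is a cheletropic loss of sulfur dioxide from a 3-sulfolene to a diene. The reactant is a five-membered ring of S9, C7, C6, C4 and C5. S9 carries two oxo oxygens, and its two ring bonds run to C7 and C5. C7 is a methylene carbon. C6 and C4 each carry one hydrogen and share the ring double bond. C5 is the stereocentre, bearing one hydrogen and an ortho-chlorophenyl group, and the two carbons on sulfur differ in just that way. Two molecules come out. S9 leaves with its two oxygens as sulfur dioxide, now bonded to no carbon. The other is an open chain of four carbons, C7, C6, C4 and C5. C7 is now a terminal methylene, and C5 is a stereocentre no longer, bearing the aryl group and one hydrogen with sulfur gone. The C4-C5 double bond is drawn cis, with the aryl group on C5 and C6 on C4 on the same side. Electronic energies in the gas phase, barriers from the reactant at its lowest located minimum; both levels on geometries from B3LYP-D3(BJ)/def2-SVP. This step's barrier is 18.7 kcal/mol at B3LYP/def2-SVP and 18.1 kcal/mol at B3LYP-D3(BJ)/def2-SVP: it moves by -0.6 kcal/mol. Among the 488 steps of its class computed alike the median move is 0.0 kcal/mol; between -1.0 kcal/mol and +1.1 kcal/mol lie eight of ten: this step lies inside that span. The class's median move, 0.0 kcal/mol, is small: what counts on a next step of this class computed alike is the allowance: the barrier at B3LYP/def2-SVP with the median added came within 1.1 kcal/mol of the barrier at B3LYP-D3(BJ)/def2-SVP in eight of ten or more of these steps. If nothing is added, this step's barrier at B3LYP/def2-SVP is 0.6 kcal/mol off the one at B3LYP-D3(BJ)/def2-SVP; adding the median gives 18.7 kcal/mol and leaves 0.6 kcal/mol: within the allowance. This step belongs to the 488 steps counted. B3LYP-D3(BJ)/def2-SVP puts this step's barrier too low: on the same geometries ωB97M-V/def2-TZVP gives 33.3 kcal/mol.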